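Look first at what sits on the reacting atoms. In `Cl[C:9](=[CH2:3])[CH:7]=[O:1]` the chlorine stands on C9, C9 carries a double bond to the methylene end C3, and C9 is also joined to C7, the aldehyde carbon that bears O1. In `C1C[CH:4]=[CH:8]O1`, a ring of five atoms, C8 carries the ring oxygen and C4 carries a ring methylene, with a double bond between C4 and C8.

Four atoms of the chlorinated molecule, O1, C7, C9 and C3, meet two atoms of the ring, C4 and C8. Two bonds form, and there are two ways to pair the ends. Paths 1 and 2 make C3-C4 and O1-C8, as in `Cl[C:9](=[CH2:3])[CH:7]=[O:1].C1C[CH:4]=[CH:8]O1>>Cl[C:9]1=[CH:7][O:1][C@@H:8]2OCC[C@@H:4]2[CH2:3]1`. Paths 3 and 4 make C3-C8 and O1-C4, as in `Cl[C:9](=[CH2:3])[CH:7]=[O:1].C1C[CH:4]=[CH:8]O1>>Cl[C:9]1=[CH:7][O:1][C@H:4]2CCO[C@H:8]2[CH2:3]1`. In both pairings C9-C7 gains double-bond character, while C3-C9, C7-O1 and C4-C8 each drop to a single bond. Each pairing then goes by two names: path 1 and path 3 are endo, path 2 and path 4 are exo. In all four the reacting atoms form a ring of six atoms at the transition state.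

The forecaster reasoned that C4 would carry the electron density of the ring alkene and that C8 would bear positive character next to the ring oxygen. It reasoned that C3 would be the electrophilic end of the chlorinated molecule. The forecaster expected that paths 1 and 2 would place charge along this polarization and lie clearly below paths 3 and 4. The forecaster expected that endo would lie below exo within each pairing through contact between the oxygen lone pairs and the diene framework. The forecaster judged that the barriers would rise in the order path 1, path 2, path 3, path 4.

The level is ωB97M-V/def2-TZVP//B3LYP-D3(BJ)/def2-SVP in the gas phase and the energies are given in electronic energy, unless something else is named; a barrier is counted from the separated molecules. The blind forecast that the barriers would rise in the order path 1, path 2, path 3 and path 4 holds as far as the calculation tells them apart: in rising order of the barrier in electronic energy above the separated molecules at ωB97M-V/def2-TZVP//B3LYP-D3(BJ)/def2-SVP in the gas phase: path 1, 14.6 kcal/mol; path 2, 17.3 kcal/mol; path 4, 24.2 kcal/mol, and path 3, 25.0 kcal/mol, about the same.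

We now go to the saddle points, path by path. Bond orders are Wiberg bond orders in the IAO basis, at B3LYP-D3(BJ)/def2-SVP. Path 1 shows C3-C4 at 1.96 Å and O1-C8 at 2.53 Å at the transition state of path 1. Here C3-C4 stands at 52% of its change in bond order, and O1-C8 stands at 15% of its change in bond order. Path 2 has C3-C4 at 2.00 Å and O1-C8 at 2.46 Å at the transition state of path 2. In this structure C3-C4 stands at 49% of its change in bond order, and O1-C8 stands at 16% of its change in bond order. Setting the two new bonds of each structure side by side, at the transition state of path 1, O1-C8 is less advanced than C3-C4, and C3-C4 is further along than O1-C8 at the transition state of path 2.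

Now the second pairing. Path 3 shows C3-C8 at 2.01 Å and O1-C4 at 2.21 Å at the transition state of path 3. Here C3-C8 stands at 47% of its change in bond order, and O1-C4 stands at 29% of its change in bond order. Path 4 has C3-C8 at 2.04 Å and O1-C4 at 2.16 Å at the transition state of path 4. In this structure C3-C8 stands at 46% of its change in bond order, and O1-C4 stands at 31% of its change in bond order. Again we compare the two new bonds: at the transition state of path 3, C3-C8 is further along than O1-C4, and at the transition state of path 4, O1-C4 is less advanced than C3-C8. For the place of the saddle point along the way, the transition state is early in all four paths.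

Back to the energies, starting with the pair that makes C3-C4. The barrier in electronic energy above the separated molecules at ωB97M-V/def2-TZVP//B3LYP-D3(BJ)/def2-SVP in the gas phase of path 1 lies 2.7 kcal/mol below that of path 2. Within this pair, path 1 is favoured over path 2, of the paths computed. Across the two pairings, the barrier in electronic energy above the separated molecules at ωB97M-V/def2-TZVP//B3LYP-D3(BJ)/def2-SVP in the gas phase of path 1 lies 10.4 kcal/mol below that of path 3. Likewise the barrier in electronic energy above the separated molecules at ωB97M-V/def2-TZVP//B3LYP-D3(BJ)/def2-SVP in the gas phase of path 4 lies 9.6 kcal/mol above that of path 1.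

Now we look at the products of the four paths: in rising order of the reaction energy in electronic energy between the separate, relaxed molecules of the two sides at ωB97M-V/def2-TZVP//B3LYP-D3(BJ)/def2-SVP in the gas phase: path 1, -36.1 kcal/mol, and path 2, -36.1 kcal/mol, about the same; path 3, -31.8 kcal/mol, and path 4, -31.8 kcal/mol, about the same. Does the reaction energy go along with the barrier here?

Among the four paths, in every pair that differs in both, the lower barrier in electronic energy above the separated molecules at ωB97M-V/def2-TZVP//B3LYP-D3(BJ)/def2-SVP in the gas phase goes with the lower reaction energy between the separate, relaxed molecules of the two sides; in one further pair the barrier differs though the reaction energy does not.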